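`O=[c:7]1[o:6][n:8][c:4](-[c:9]2ccc(Cc3ccccc3)nc2)[o:2]1`

As drawn, C4 carries a pyridine ring through C9, and C7 carries an exocyclic carbonyl oxygen: `O=[c:7]1[o:6][n:8][c:4](-[c:9]2ccc(Cc3ccccc3)nc2)[o:2]1>>O=[C:7]=[O:6].c1ccc(Cc2cc[c:9]([N:8]=[C:4]=[O:2])cn2)cc1`. The starting material, `O=[c:7]1[o:6][n:8][c:4](-[c:9]2ccc(Cc3ccccc3)nc2)[o:2]1`, is a dioxazolone, a five-membered ring that runs from C7 through O6, N8, C4 and O2 and back to C7. N8 sits between O6 and C4 and bears no group outside that ring. C7 sits between the two ring oxygens, O6 and O2, so all three of its neighbours are oxygen. C4 sits between N8 and O2, and C9 is its third neighbour. C9 is a ring carbon of the pyridine, flanked by two ring carbons that each carry a hydrogen; one of those two stands next to the pyridine nitrogen. Para to C9 sits a carbon that bears a benzyl group, a methylene bridge to a phenyl ring, and this carbon also stands next to the pyridine nitrogen. On the right of the arrow are carbon dioxide, `O=C=O`, and an isocyanate, `O=C=Nc1ccc(Cc2ccccc2)nc1`, which keeps the benzyl-substituted pyridine.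

The step drawn here, read from left to right, is a loss of carbon dioxide from a dioxazolone to an isocyanate (the Lossen type).

Between the two sides, one bond forms and three break. C9-N8 forms. C9-C4 breaks. Read as a pair, these two changes move the pyridine ring from carbon to the neighbouring nitrogen: C9 starts on C4 and ends on N8, while N8 stays attached to C4. N8-O6 breaks, and C7-O2 breaks. These two cuts open the five-membered ring at two points and split it into two fragments. The fragment with C7 holds O6 and the exocyclic oxygen, and it leaves as carbon dioxide; O6-C7 rises to a double bond. The fragment with C4 holds O2 and N8 and stays with the pyridine; C4-O2 rises to a double bond. In the isocyanate, N8 has C9 and C4 as its neighbours, and C4 has N8 and O2. The pyridine nitrogen, the benzyl group and the phenyl ring stand outside all these bond changes and appear unchanged on the right of the arrow. The whole of this is drawn as one step, from the dioxazolone to the two products.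

How far a bond has come means the share that it has made of its change in Wiberg bond order between the path's two ends; energies are electronic, at B3LYP-D3(BJ)/def2-SVP, in the gas phase, counted from the minimum at the reactant end of the path. The step has a barrier of 41.8 kcal/mol and a reaction energy of -46.3 kcal/mol. At the saddle point C9-N8 measures 2.15 Å (bond order 0.17), C9-C4 measures 1.53 Å (bond order 0.85), N8-O6 measures 1.93 Å (bond order 0.35) and C7-O2 measures 2.12 Å (bond order 0.20). There the four forming and breaking bonds have come 45% of their way on the mean; in its class, 65 steps computed alike, the median is 45% and eight of ten lie between 44% and 46%: this step lies at that median. Of these steps the half with a reaction energy of -46.0 kcal/mol or under has its saddle points at a median of 45%, the other half at 46%: within a point of each other: in this class the two halves do not part; this step is of the more downhill half. Taken class by class, 87 classes computed alike: the classes' saddle points lie at a median of 27% in the third with the most downhill median reaction energies (-107.9 kcal/mol to -31.5 kcal/mol), 39% in the middle third, 51% in the third at the uphill end (-9.5 kcal/mol to +39.7 kcal/mol); this step's class, at -46.0 kcal/mol, belongs to the first third; for related steps textbooks know this direction, the more downhill the earlier the saddle point, as the Hammond postulate. A next step of this step's class has one point to allow for around the class's median: eight of ten or more of its steps keep within that.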